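The ring in which the bonds change counts five atoms at the saddle point of the reaction `C=CC[N+:7](=[CH2:2])[O-:9].O=C[CH:3]=[CH2:6]>>C=CC[N:7]1[CH2:2][C@@H:3](C=O)[CH2:6][O:9]1`. Three of them, C2, N7 and O9, come from the nitrone `C=CC[N+](=C)[O-]`; two of them, C3 and C6, come from the aldehyde `C=CC=O`.

What does each molecule bring to this ring? In the nitrone, the methylene carbon C2 is doubly bonded to N7, and N7 also carries O9 and the allyl group. N7 bears a formal positive charge and O9 a formal negative charge. In the aldehyde, C3 and C6 share a carbon-carbon double bond; C3 carries the formyl group and C6 is a methylene end.

Which ends meet? The product `C=CC[N:7]1[CH2:2][C@@H:3](C=O)[CH2:6][O:9]1` settles that. C2 is bonded to C3 there, and O9 to C6. This molecule has a five-membered ring, which runs from N7 through C2, C3, C6 and O9 and back to N7. Neither formal charge is left in it.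

Which bonds have to change on the way? C2-C3 forms and O9-C6 forms, in the same step. C2-N7 drops to a single bond. C3-C6 drops to a single bond. N7-O9 is drawn as a single bond on both sides of the arrow.

What stands outside the ring of change? The double bond of the allyl group appears on both sides of the arrow, and the formyl group stays on C3, which is a stereocentre in the product as drawn. The transition state taken here is exo, with the formyl group s-trans to the reacting C3-C6 double bond.

What does it cost to reach this saddle point?

Each number in a solvent rests on single points at the gas-phase geometries, in electronic energy at B3LYP-D3(BJ)/def2-SVP, and is set against the gas phase; the barrier is counted from the complex of the two partners; up to 0.5 kcal/mol counts as about the same. The calculation finds a barrier of 11.6 kcal/mol in the gas phase. With the conductor-like model, acetonitrile lowers the barrier by 0.7 kcal/mol; toluene lowers it by 0.4 kcal/mol: the second counts as about the same as in the gas phase. With SMD, acetonitrile lowers the barrier by 1.3 kcal/mol; toluene lowers it by 0.8 kcal/mol. For acetonitrile SMD leaves the barrier 0.6 kcal/mol below the conductor-like model's, the larger of the two gaps between the models.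

Charges are IAO charges. The labelled atoms as drawn are the methylene carbon C2, the nitrogen N7 and the oxygen O9 of the nitrone, with C3 and C6 of the aldehyde: C2-C3 forms, O9-C6 forms, C2-N7 drops to a single bond and C3-C6 drops to a single bond. At the transition state the labelled atoms bear 0.29 e less charge, signs aside, than at the reactant end of the path. Of every 100 steps computed alike whose labelled atoms bear over 0.10 e less charge, signs aside, at the transition state, acetonitrile in the conductor-like model lowers the barrier in 31, leaves it about the same in 36 and raises it in 33: this step is one of the 31 with the lower barrier; in SMD acetonitrile lowers this step's barrier.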